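In `C1CC1[N+:4](=[CH2:8])[O-:7].C/[N:1]=[CH:3]/CC(F)(F)F>>C[N:1]1[O:7][N:4](C2CC2)[CH2:8][C@@H:3]1CC(F)(F)F`, the left-hand partner holds the labelled atoms C8, N4 and O7 in a row. C8 is a methylene end, doubly bonded to N4 and carrying two hydrogens. N4 bears the formal positive charge and carries a cyclopropyl group as its third substituent. O7 is bonded to N4 alone and bears the formal negative charge. The cyclopropyl group is a three-membered carbon ring. In the right-hand partner, the reacting atoms are those of the double bond C3-N1. N1 carries a methyl group, and C3 carries one hydrogen and a methylene group that ends in the trifluoromethyl group. The step drawn here, read from left to right, is a 1,3-dipolar cycloaddition of a nitrone to an imine. This way round is one of two ways in which these two partners could add; calculation alone does not settle which way such partners take in an experiment.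

Comparing the two sides of the arrow, C8-C3 forms and O7-N1 forms. C8-N4 drops to a single bond, and C3-N1 drops to a single bond. The product is drawn with a five-membered ring of two carbons, two nitrogens and one oxygen, and it carries no formal charge. On that ring, N4 keeps the cyclopropyl group, N1 keeps the methyl group, and C3 keeps its side chain. The transition state treated here has the exo shape: the methyl group on N1 points away from N4, the dipole's middle atom. Three matters stay open at this stage: the place of the transition state on the path, its height, and the sequence of the two new bonds.

What follows is electronic energy at B3LYP-D3(BJ)/def2-SVP in the gas phase, with each barrier counted from the complex of the two partners, wherever nothing else is named. The bond orders are of Wiberg's kind, in the IAO basis. The path runs in one stage. The atoms to watch are C8 and C3 in one new bond, O7 and N1 in the other. Once 51% of the stretch of the path in which the bonds change lies behind, the electronic energy at B3LYP-D3(BJ)/def2-SVP in the gas phase has come to 22.9 kcal/mol above the complex of the two partners; C8-C3 measures 1.93 Å (bond order 0.51), O7-N1 measures 2.23 Å (0.28). Where does the transition state lie? The transition state comes at 54% of the stretch of the path in which the bonds change. How high is it? The calculation places it at a barrier of 23.0 kcal/mol in electronic energy above the complex of the two partners at B3LYP-D3(BJ)/def2-SVP in the gas phase. Beside it stands a barrier of 27.3 kcal/mol in electronic energy above the complex of the two partners at ωB97M-V/def2-TZVP//B3LYP-D3(BJ)/def2-SVP in the gas phase.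

The next point to inspect again concerns C8-C3 and O7-N1. Once 76% of the stretch of the path in which the bonds change lies behind, the electronic energy at B3LYP-D3(BJ)/def2-SVP in the gas phase has come to 20.1 kcal/mol above the complex of the two partners; C8-C3 measures 1.63 Å (bond order 0.85), O7-N1 measures 1.97 Å (0.53). From the point at 76% of that stretch the energy has 6.8 kcal/mol yet to fall to the minimum at the product end of the path. The step as a whole comes with a reaction energy of 13.3 kcal/mol in electronic energy between the minima at the two ends of the path at B3LYP-D3(BJ)/def2-SVP in the gas phase. Do the two new bonds change together or one after the other? Along the path O7-N1 lags behind C8-C3. At what place on the path has each new bond made half of its change? C8-C3 has made half of its change by 49% of the stretch of the path in which the bonds change, and O7-N1 has made half of its change by 66% of that stretch.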